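Start with the reaction as drawn, and look at what sits on and next to the reacting atoms: `C/[N:7]=[N+:1](\C)[N-:2]C(=O)C(F)(F)F.C1C[CH:4]=[CH:3]O1>>C[N:7]1[N:1](C)[N:2](C(=O)C(F)(F)F)[C@H:4]2CCO[C@@H:3]12`. As drawn, from left to right, this step is a 1,3-dipolar cycloaddition of an azimine to an alkene.

What do you see on the azimine? It is a chain of three nitrogens: N7, N1 and N2. N7 carries a methyl group and is joined to N1 by a double bond. N1, the middle atom of the chain, carries another methyl group and the formal positive charge. N2 carries the formal negative charge and a trifluoroacetyl group, whose carbonyl carbon stands right next to N2 and bears a trifluoromethyl group.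

And the alkene? It is a five-membered ring that holds one oxygen atom and one carbon-carbon double bond, the one between C3 and C4. C3 bears the ring oxygen and one hydrogen. C4 bears a ring methylene group and one hydrogen.

Which way round do the two molecules meet? Two bonds form, one at each end of the nitrogen chain. N7-C3 forms, which joins the methyl-bearing end of the chain to the carbon that carries the oxygen. N2-C4 forms, which joins the acylated end to the carbon that carries the methylene group. N7-N1 drops to a single bond, and C3-C4 drops to a single bond. The transition state of this step has the exo shape.

What is new in the product? A five-membered ring of N7, N1, N2, C4 and C3 is fused to the oxygen ring along C3-C4, and the formal charges are gone. C3 now bears both oxygen and nitrogen, C4 bears nitrogen, and each of the two is a stereocentre.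

Gas phase, electronic energies, barriers from the separated molecules; the geometries come from B3LYP-D3(BJ)/def2-SVP.

This step's barrier is 12.5 kcal/mol at M06-2X/def2-TZVP and 11.7 kcal/mol at ωB97M-V/def2-TZVP: it moves by -0.8 kcal/mol.

That move has a median of -0.6 kcal/mol in its class (154 steps computed alike) and runs from -1.4 kcal/mol to +0.2 kcal/mol in eight of ten: this step lies inside that span.

What to allow for on a next step of this class computed alike: 0.8 kcal/mol around the barrier at M06-2X/def2-TZVP with the class's median added, as in eight of ten or more of these steps.

Held against this step: the sum, 11.9 kcal/mol, lies 0.2 kcal/mol from the barrier at ωB97M-V/def2-TZVP, 11.7 kcal/mol: inside the allowance.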